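`C[Si](C)(C)/[CH:5]=[CH:8]/[CH2:6][B:4](Cl)Cl>>C[Si](C)(C)[C@H:5]([CH:8]=[CH2:6])[B:4](Cl)Cl` is the trimethylsilyl member, and `Cl[B:4](Cl)[CH2:6]/[CH:8]=[CH:5]/C1CCCC1>>Cl[B:4](Cl)[C@H:5](C1CCCC1)[CH:8]=[CH2:6]` is the cyclopentyl member. The two reactions shown share their class: either one, taken from left to right as drawn, is a 1,3-borotropic shift of an allylboron compound.

Both reactions have the same reacting atoms: the boron atom B4 of a dichloroboryl group and the three-carbon chain C6, C8, C5. On the left-hand side of each stands an allylboron compound, with B4 bonded to the methylene carbon C6 and a double bond between C8 and C5. On the right-hand side stands an isomer with B4 bonded to C5, which is drawn as a stereocentre bearing one hydrogen, and with C6 as the terminal methylene of a vinyl group. B4-C5 is the new bond, and B4-C6 is lost; C6-C8 rises to a double bond, and C8-C5 drops to a single bond. The one group that is changed is the substituent on C5: a silicon atom carrying three methyl groups in the trimethylsilyl member, and a ring joined through one of its carbons in the cyclopentyl member. That ring is saturated and has five carbons. On both sides the group sits directly on C5, an atom whose bonds change: it is four bonds from B4 on the left-hand side and two bonds from B4 on the right-hand side.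

Reactants and products keep the structures optimised at B3LYP-D3(BJ)/def2-SVP, at whichever level their energy is computed; a reaction energy is, for both members, the difference between the reactant and the product, each at its lowest located minimum, left-hand side subtracted from right-hand side; a difference of 1.0 kcal/mol or less is too close to call; above that, the lower reaction energy is the more negative or less positive one; gas phase and electronic energy are common to the four reaction energies. The reaction energies at M06-2X/def2-TZVP are -5.3 kcal/mol (the trimethylsilyl member) and 2.1 kcal/mol (the cyclopentyl member), so that the trimethylsilyl member lies 7.4 kcal/mol lower. For the reaction energy at ωB97M-V/def2-TZVP the calculation returns -4.9 kcal/mol for the trimethylsilyl member and 1.8 kcal/mol for the cyclopentyl member; the difference comes to 6.7 kcal/mol, and the lower value belongs to the trimethylsilyl member. Run the cyclopentyl member's reaction forwards and the trimethylsilyl member's backwards, on paper: the energy of that exchange is the cyclopentyl member's reaction energy less the trimethylsilyl member's. As the level changes, the trimethylsilyl member's reaction energy shifts by +0.4 kcal/mol, the cyclopentyl member's by -0.3 kcal/mol: the difference goes from +7.4 kcal/mol to +6.7 kcal/mol, a change of 0.7 kcal/mol. The count for this class covers 130 pairs built from 95 reactions: signs aside, the median is 0.4 kcal/mol for a reaction energy's shift and 0.6 kcal/mol for a difference's change, and 1.0 kcal/mol bounds the change in eight pairs out of ten; for the 99 pairs that can be ranked at M06-2X/def2-TZVP, the ranking at ωB97M-V/def2-TZVP is the same in 95, reversed in none and too close to call in 4; the pairs counted for the class include this pair. For one more pair from the class, the difference at ωB97M-V/def2-TZVP can be put equal to the one at M06-2X/def2-TZVP, a rule that is off by 1.0 kcal/mol or less eight times out of ten; in 95 of the 99 ranked pairs the lower member stays the same; in this class one reaction energy alone shifts no more than a difference changes: 0.4 kcal/mol against 0.6 kcal/mol in the median; the counts compare one setting with the other and give no verdict on either level. Held against that rule, this pair's difference changes by 0.7 kcal/mol, within the rule's 1.0 kcal/mol; at M06-2X/def2-TZVP as at ωB97M-V/def2-TZVP, the lower reaction energy belongs to the trimethylsilyl member.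

How often such an estimate holds was counted on some computed cases of the class; for further cases it may hold less often.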